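Start with what you can read off the drawing: `C[C:8](C)=[S+:6][O-:2].CC(C)[C:7]#[C:3]C>>CC(C)[C:7]1=[C:3](C)[C:8](C)(C)[S:6][O:2]1`. On the left, C8 carries two methyl groups and a double bond to S6, and S6 bears O2 with its negative charge. In the other partner, C7 carries the isopropyl group, C3 carries a methyl group, and a triple bond joins the two. As drawn, from left to right, this step is a 1,3-dipolar cycloaddition of a sulfine (a thiocarbonyl oxide) to an alkyne.

Which bonds change? C8-C3 forms and O2-C7 forms. The product ring holds five atoms: C8, S6, O2, C7 and C3. In that ring, C8-S6 drops to a single bond and C3-C7 is a double bond.

What barrier would you expect from these structures? The forecaster reasoned that the sulfine should pay little to deform, because its carbon-sulfur pi bond is weak and polarized. The forecaster argued that the dialkyl alkyne should offer no strong frontier match and that its linear geometry would have to bend. It also expected the isopropyl group on C7 and the methyl groups on C8 to get in each other's way, which was a mistake: C7 bonds to O2, and it is the methyl on C3 that lies next to the methyl groups on C8. The forecaster judged that the reactive sulfine and the unactivated alkyne would balance out in one figure for the barrier. And the overall energy change? The forecaster reasoned that trading the two pi bonds for two new sigma bonds should pay strongly. It expected the change at the sulfur-oxygen link and the quaternary C8 beside the methyl on C3 to temper that gain.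

Now turn to the calculation. The level is ωB97M-V/def2-TZVP//B3LYP-D3(BJ)/def2-SVP in the gas phase and the energies are given in electronic energy, unless something else is named; a barrier is counted from the separated molecules. For this saddle point you get a 24.9 kcal/mol barrier in electronic energy above the separated molecules at ωB97M-V/def2-TZVP//B3LYP-D3(BJ)/def2-SVP in the gas phase. The blind forecast of 22.0 kcal/mol for the barrier in electronic energy above the separated molecules at ωB97M-V/def2-TZVP//B3LYP-D3(BJ)/def2-SVP in the gas phase came out 2.9 kcal/mol too low.

From where do you count? Move the starting point and you face a 30.3 kcal/mol barrier in electronic energy above the complex of the two partners at ωB97M-V/def2-TZVP//B3LYP-D3(BJ)/def2-SVP in the gas phase. Counted from the complex of the two partners the barrier in electronic energy at B3LYP-D3(BJ)/def2-SVP in the gas phase is 8.3 kcal/mol higher than counted from the separated molecules. The depth of the complex is no sharp number here: in a double-zeta basis close partners borrow each other's basis functions, and that lowers both the complex and the transition state by a few kcal/mol against the separated molecules.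

Next, keep the structures and change the method. On the geometries optimised at B3LYP-D3(BJ)/def2-SVP, the saddle point's and those of the minima on both sides, the barrier in electronic energy above the separated molecules in the gas phase comes to 14.7 kcal/mol at B3LYP-D3(BJ)/def2-SVP, 24.7 kcal/mol at B3LYP/6-31G(d), 23.1 kcal/mol at B3LYP-D3(BJ)/def2-TZVP, 25.8 kcal/mol at M06-2X/def2-TZVP and 24.9 kcal/mol at ωB97M-V/def2-TZVP. What does each move away from the geometry's own level do? In electronic energy in the gas phase, the change from B3LYP-D3(BJ)/def2-SVP to B3LYP/6-31G(d)//B3LYP-D3(BJ)/def2-SVP raises the barrier, counted from the separated molecules, by 10.0 kcal/mol. In electronic energy in the gas phase, the change from B3LYP-D3(BJ)/def2-SVP to B3LYP-D3(BJ)/def2-TZVP//B3LYP-D3(BJ)/def2-SVP raises the barrier, counted from the separated molecules, by 8.4 kcal/mol, and in electronic energy in the gas phase, the change from B3LYP-D3(BJ)/def2-SVP to M06-2X/def2-TZVP//B3LYP-D3(BJ)/def2-SVP raises the barrier, counted from the separated molecules, by 11.1 kcal/mol.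

Last comes a surrounding medium. Going from the gas phase to a conductor-like polarizable continuum model of acetonitrile at B3LYP-D3(BJ)/def2-SVP, in electronic energy, raises the barrier, counted from the separated molecules, by 3.5 kcal/mol, and going from the gas phase to the SMD (solvation model based on density) continuum model of acetonitrile at B3LYP-D3(BJ)/def2-SVP, in electronic energy, raises the barrier, counted from the separated molecules, by 3.9 kcal/mol. The same comparison continues: going from the gas phase to a conductor-like polarizable continuum model of toluene at B3LYP-D3(BJ)/def2-SVP, in electronic energy, raises the barrier, counted from the separated molecules, by 1.9 kcal/mol, and going from the gas phase to the SMD (solvation model based on density) continuum model of toluene at B3LYP-D3(BJ)/def2-SVP, in electronic energy, raises the barrier, counted from the separated molecules, by 2.9 kcal/mol.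

Where does the step lead? The path ends with a -46.3 kcal/mol reaction energy in electronic energy between the minima at the two ends of the path at B3LYP-D3(BJ)/def2-SVP in the gas phase. The step also shows a -38.7 kcal/mol reaction energy in electronic energy between the minima at the two ends of the path at ωB97M-V/def2-TZVP//B3LYP-D3(BJ)/def2-SVP in the gas phase. The calculation arrives at a -46.5 kcal/mol reaction energy in electronic energy between the separate, relaxed molecules of the two sides at ωB97M-V/def2-TZVP//B3LYP-D3(BJ)/def2-SVP in the gas phase. The blind forecast of -38.0 kcal/mol for the reaction energy in electronic energy between the separate, relaxed molecules of the two sides at ωB97M-V/def2-TZVP//B3LYP-D3(BJ)/def2-SVP in the gas phase came out 8.5 kcal/mol too high.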